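In `CO[C:10]1=[CH:11][C@@H:4]2[C:8](=O)[O:3][C@H:5]1[C:6](C)=[C:2]2OC>>CO[c:10]1[cH:11][cH:4][c:2](OC)[c:6](C)[cH:5]1.O=[C:8]=[O:3]`, the methoxy member of this series, two bonds have to break, C4-C8 and C5-O3, and no new connection between separate atoms has to be made. The reactant `CO[C:10]1=[CH:11][C@@H:4]2[C:8](=O)[O:3][C@H:5]1[C:6](C)=[C:2]2OC` is bicyclic: a six-membered carbocycle spanned by a two-atom lactone bridge. C4 and C5 are the bridgeheads, and the bridge between them runs through C8 and O3. C4-C8 is a carbon-carbon bond and C5-O3 a carbon-oxygen bond, and each of them links a bridgehead to the bridge. With both gone, the bridge leaves as `O=[C:8]=[O:3]`. O3-C8 rises to a double bond, and the carbonyl oxygen on C8 stays where it is drawn. No atom outside the bridge leaves the molecule. What stays behind is the benzene ring of `CO[c:10]1[cH:11][cH:4][c:2](OC)[c:6](C)[cH:5]1`. In that ring, C4-C11, C4-C2, C10-C5 and C5-C6 gain double-bond character, while C11-C10 and C2-C6, drawn double in the reactant, stand as ring bonds of the product. All four members share these bonds and this bridge, and all four carry a methoxy group on C10 and a methyl group on C6.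

The series varies one place, the group on C2. Beside the methoxy member stand `CO[C:10]1=[CH:11][C@@H:4]2[C:8](=O)[O:3][C@H:5]1[C:6](C)=[C:2]2SC` with the methylthio group, `CO[C:10]1=[CH:11][C@H:4]2[C:8](=O)[O:3][C@@H:5]1[C:6](C)=[C:2]2Br` with the bromo group and `CO[C:10]1=[CH:11][C@H:4]2[C:8](=O)[O:3][C@@H:5]1[C:6](C)=[C:2]2C(F)(F)F` with the trifluoromethyl group. C2 is bonded directly to C4, one of the two bridgeheads that lose a bond, and C6 stands between C2 and the other bridgehead, C5. In the product, C2 has C6 as a ring neighbour, and C10 lies across the ring from C2. Sorted by the atom bonded to C2, the members show four different elements: oxygen in the methoxy member, sulfur in the methylthio member, bromine in the bromo member, carbon in the trifluoromethyl member. Sorted by what lies beyond that atom, they fall into three groups. The methoxy and methylthio members have a two-coordinate atom that carries a methyl group, the bromo member has a lone atom with nothing attached to it, and the trifluoromethyl member has a carbon that carries three fluorines.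

Three questions are open. How high is the barrier in each member? Which quantity, if any, changes along with that barrier from member to member? And what do C4-C8 and C5-O3 look like at the saddle point?

The energies need a common footing: the level is ωB97M-V/def2-TZVP//B3LYP-D3(BJ)/def2-SVP in the gas phase and the energies are given in electronic energy, unless something else is named; a barrier is counted from the reactant at its lowest located minimum. The climb from the reactant to the transition state is the number to settle now. In rising order of the barrier in electronic energy above the reactant at its lowest located minimum at ωB97M-V/def2-TZVP//B3LYP-D3(BJ)/def2-SVP in the gas phase: the methoxy member, 17.1 kcal/mol; the methylthio member, 20.3 kcal/mol; the bromo member, 23.1 kcal/mol; the trifluoromethyl member, 24.5 kcal/mol. The spread across the four comes out as a range of 7.4 kcal/mol between the lowest and the highest value of the barrier in electronic energy above the reactant at its lowest located minimum at ωB97M-V/def2-TZVP//B3LYP-D3(BJ)/def2-SVP in the gas phase in the series. Alongside it stands a range of 6.5 kcal/mol between the lowest and the highest value of the barrier in electronic energy above the reactant at its lowest located minimum at B3LYP-D3(BJ)/def2-SVP in the gas phase in the series.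

The reaction energy is the quantity to look at now: each member ends in carbon dioxide and its own substituted benzene ring. In rising order of the reaction energy in electronic energy between the separate, relaxed molecules of the two sides at ωB97M-V/def2-TZVP//B3LYP-D3(BJ)/def2-SVP in the gas phase: the trifluoromethyl member, -42.4 kcal/mol, and the methoxy member, -42.2 kcal/mol, about the same; the bromo member, -41.1 kcal/mol; the methylthio member, -38.9 kcal/mol. Does the reaction energy go along with the barrier here? Among the four members, in three of the five pairs that differ in both, the lower barrier in electronic energy above the reactant at its lowest located minimum at ωB97M-V/def2-TZVP//B3LYP-D3(BJ)/def2-SVP in the gas phase goes with the higher reaction energy between the separate, relaxed molecules of the two sides, in the other two with the lower: the two do not go one way together; in one further pair the barrier differs though the reaction energy does not. The geometry of the transition state comes next, starting from the bond that joins the bridge to C4. In rising order of the length of C4-C8 at the transition state: the methoxy member, 1.67 Å, and the methylthio member, 1.67 Å, about the same; the bromo member, 1.73 Å, and the trifluoromethyl member, 1.75 Å, about the same. And the C4-C8 distance at the transition state, does it go along with the barrier? Among the four members, in every pair that differs in both, the lower barrier in electronic energy above the reactant at its lowest located minimum at ωB97M-V/def2-TZVP//B3LYP-D3(BJ)/def2-SVP in the gas phase goes with the shorter C4-C8 distance at the transition state; in two further pairs the barrier differs though that distance does not. The other breaking bond, C5-O3, has a distance of its own in each member. The calculation places C5-O3 at 1.94 Å at the transition state of the methoxy member, next to C5-O3 at 1.95 Å at the transition state of the methylthio member. The remaining two have C5-O3 at 1.96 Å at the transition state of the bromo member and C5-O3 at 1.94 Å at the transition state of the trifluoromethyl member.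

A further measure comes from bond orders, and bond orders are Wiberg bond orders in the IAO basis, at B3LYP-D3(BJ)/def2-SVP. How evenly do the two breaking bonds change? In rising order of the synchronicity at the transition state: the methoxy member, 0.56, and the methylthio member, 0.56, about the same; the bromo member, 0.69, and the trifluoromethyl member, 0.73, about the same. How far have they come as a pair at the saddle point? On average the two breaking bonds stand at 35% of their change in bond order at the transition state of the methoxy member, and on average the two breaking bonds stand at 36% of their change in bond order at the transition state of the methylthio member. For the remaining two, on average the two breaking bonds stand at 40% of their change in bond order at the transition state of the bromo member, and on average the two breaking bonds stand at 40% of their change in bond order at the transition state of the trifluoromethyl member. Which of the two bonds has come further in each member? At the transition state of the methoxy member, C4-C8 is less advanced than C5-O3, and at the transition state of the methylthio member, C4-C8 is less advanced than C5-O3. C5-O3 is further along than C4-C8 at the transition state of the bromo member, and C5-O3 is further along than C4-C8 at the transition state of the trifluoromethyl member. Where along the path does each saddle point stand? The transition state of the methoxy member is early, and the transition state of the methylthio member is early. The transition state of the bromo member is early, and the transition state of the trifluoromethyl member is central.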